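Look at what sits on the reacting atoms. In the dipole `C/[N+:4]([CH2-:3])=[CH:7]/c1ccc(F)cc1`, C3 is a bare methylene end, C7 carries the fluorophenyl ring, and N4 between them carries a methyl group. In the alkene `FC(F)(F)[CH:1]=[CH2:6]`, C1 carries the trifluoromethyl group and C6 is a bare methylene end. What has to happen? Here is one version of the reaction as drawn: `C/[N+:4]([CH2-:3])=[CH:7]/c1ccc(F)cc1.FC(F)(F)[CH:1]=[CH2:6]>>C[N:4]1[CH2:3][CH2:6][C@H:1](C(F)(F)F)[C@H:7]1c1ccc(F)cc1`. Two new carbon-carbon bonds form, and a ring of five atoms closes with N4 in it.

You have two ways to connect the ends. On the substituted carbons bonded paths, C7 joins C1 and C3 joins C6, and the aryl-bearing carbon ends up next to the trifluoromethyl-bearing carbon. On the substituted carbons apart paths, C7 joins C6 and C3 joins C1, with C6 between the two substituted carbons. Each connection has an endo and an exo path, with the trifluoromethyl group as the reference group. That gives four paths from one pair of molecules.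

How would you rank them from the structures alone? The forecaster reasoned that C7 would be the most nucleophilic dipole carbon because the ring would delocalise the charge there. It expected C6 to be the most electrophilic and most exposed alkene carbon. The apart paths should pair those two carbons and should keep the aryl ring and the trifluoromethyl group on opposite sides of the forming ring. On the bonded paths, the forecaster expected that the two large groups would press on each other and that the polarisation of the partners would be mismatched. The forecaster argued that the trifluoromethyl group would offer the dipole no stabilising overlap, and it expected exo to lie below endo within each connection. The barriers would then rise from exo apart through endo apart and exo bonded to endo bonded.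

The setting, unless another is named: electronic energy, ωB97M-V/def2-TZVP//B3LYP-D3(BJ)/def2-SVP, the gas phase, with a barrier measured from the separated molecules. As to the ordering of the four paths, the blind forecast that the barriers would rise in the order the exo substituted carbons apart path, the endo substituted carbons apart path, the exo substituted carbons bonded path and the endo substituted carbons bonded path does not hold: in rising order of the barrier in electronic energy above the separated molecules at ωB97M-V/def2-TZVP//B3LYP-D3(BJ)/def2-SVP in the gas phase: the endo substituted carbons bonded path, -4.8 kcal/mol, and the endo substituted carbons apart path, -4.4 kcal/mol, and the exo substituted carbons apart path, -3.9 kcal/mol, about the same; the exo substituted carbons bonded path, -1.8 kcal/mol.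

Now, what do the four transition states look like, with the reacting atoms in a ring of five? By bond order is meant the Wiberg bond order in the IAO basis, at B3LYP-D3(BJ)/def2-SVP. How far along are they overall? The transition state is early in all four paths.

Take the endo substituted carbons bonded path. C3-C6 at the transition state of the endo substituted carbons bonded path, 2.42 Å, is shorter than C7-C1, 2.59 Å. As for progress, C7-C1 has made 15% of its change in bond order at the transition state of the endo substituted carbons bonded path, and C3-C6 has made 22% of its change in bond order.

Next comes the exo substituted carbons bonded path, with the same two new bonds. C7-C1 at the transition state of the exo substituted carbons bonded path, 2.73 Å, is longer than C3-C6, 2.35 Å. Here, C7-C1 has made 18% of its change in bond order at the transition state of the exo substituted carbons bonded path, and C3-C6 has made 28% of its change in bond order.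

What of the apart paths, where C7-C6 and C3-C1 are the bonds that form? On the endo one, C7-C6 at the transition state of the endo substituted carbons apart path, 2.46 Å, and C3-C1, 2.47 Å, are about the same. C7-C6 has made 22% of its change in bond order at the transition state of the endo substituted carbons apart path, and C3-C1 has made 20% of its change in bond order. C7-C6 and C3-C1 are about equally far along at the transition state of the endo substituted carbons apart path.

And the exo one? C7-C6 at the transition state of the exo substituted carbons apart path, 2.49 Å, and C3-C1, 2.49 Å, are about the same. C7-C6 has made 19% of its change in bond order at the transition state of the exo substituted carbons apart path, and C3-C1 has made 19% of its change in bond order. At the transition state of the exo substituted carbons apart path, C7-C6 and C3-C1 are about equally far along.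

Now set the two endo paths side by side. The barrier in electronic energy above the separated molecules at ωB97M-V/def2-TZVP//B3LYP-D3(BJ)/def2-SVP in the gas phase of the endo substituted carbons bonded path and that of the endo substituted carbons apart path lie 0.4 kcal/mol apart, which counts as about the same. The endo substituted carbons bonded path and the endo substituted carbons apart path lie too close to name a winner.

What about the two exo paths? The barrier in electronic energy above the separated molecules at ωB97M-V/def2-TZVP//B3LYP-D3(BJ)/def2-SVP in the gas phase of the endo substituted carbons bonded path and that of the exo substituted carbons apart path lie 0.9 kcal/mol apart, which counts as about the same. The barrier in electronic energy above the separated molecules at ωB97M-V/def2-TZVP//B3LYP-D3(BJ)/def2-SVP in the gas phase of the exo substituted carbons bonded path lies 3.0 kcal/mol above that of the endo substituted carbons bonded path. Across all four paths, you have a range of 3.0 kcal/mol between the lowest and the highest value of the barrier in electronic energy above the separated molecules at ωB97M-V/def2-TZVP//B3LYP-D3(BJ)/def2-SVP in the gas phase in the series.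

And the products? In rising order of the reaction energy in electronic energy between the separate, relaxed molecules of the two sides at ωB97M-V/def2-TZVP//B3LYP-D3(BJ)/def2-SVP in the gas phase: the endo substituted carbons apart path, -77.0 kcal/mol, and the endo substituted carbons bonded path, -77.0 kcal/mol, and the exo substituted carbons apart path, -76.7 kcal/mol, about the same; the exo substituted carbons bonded path, -73.8 kcal/mol.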